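In the diazo compound `COC(=O)[C:5](C#N)=[N+:3]=[N-:6]` the carbon C5 carries three things: a methyl ester group, a cyano group and the diazo unit, which runs from C5 through N3 to the terminal nitrogen N6. The partner `[CH2:2]=[CH:1]CC#N` is a terminal alkene. C2 is its unsubstituted methylene end, and C1 bears a methylene group that in turn carries a cyano group. In the product `COC(=O)[C@@:5]1(C#N)[CH2:2][C@H:1](CC#N)[N:6]=[N:3]1` two bonds are new, C5-C2 forms and N6-C1 forms, and a five-membered ring results in which C5 is a quaternary carbon and N3 and N6 are joined by a double bond. The bonds C2-C1 and C5-N3 drop to single bonds.

How high should the climb be? The forecaster reasoned that the ester and cyano groups on the diazo carbon would make the dipole reactive, which is probably mistaken, as such groups usually make a diazo compound more stable and slower to add to a simple alkene. It thought that the cyano group of the alkene, one methylene removed from the double bond, would leave the alkene behaving like a simple terminal olefin. A barrier of middling height was therefore expected. For the reaction energy the forecaster argued that turning two pi bonds into two sigma bonds should release much energy, and it assumed that the quaternary carbon with its two groups would take a little of that gain away.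

A convention comes before any energy: what follows is electronic energy at ωB97M-V/def2-TZVP on geometries from B3LYP-D3(BJ)/def2-SVP in the gas phase wherever nothing else is named, with each barrier counted from the separated molecules. At the saddle point, where the reacting atoms form a ring of five, the calculation finds a 21.7 kcal/mol barrier in electronic energy above the separated molecules at ωB97M-V/def2-TZVP//B3LYP-D3(BJ)/def2-SVP in the gas phase. On the height of this climb, the blind forecast of 15.0 kcal/mol for the barrier in electronic energy above the separated molecules at ωB97M-V/def2-TZVP//B3LYP-D3(BJ)/def2-SVP in the gas phase came out 6.7 kcal/mol too low. The blind forecast of -33.0 kcal/mol for the reaction energy in electronic energy between the separate, relaxed molecules of the two sides at ωB97M-V/def2-TZVP//B3LYP-D3(BJ)/def2-SVP in the gas phase came out 3.2 kcal/mol too low.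

The same saddle point can be quoted in other kinds of energy. As the first correction, going from electronic energy to electronic energy with zero-point energy at B3LYP-D3(BJ)/def2-SVP in the gas phase raises the barrier, counted from the separated molecules, by 1.1 kcal/mol. For the thermal terms, going from electronic energy to enthalpy at B3LYP-D3(BJ)/def2-SVP in the gas phase moves the barrier, counted from the separated molecules, by 0.6 kcal/mol, which counts as about the same. The step to free energy is next: going from electronic energy to free energy (harmonic, 1 atm) at B3LYP-D3(BJ)/def2-SVP in the gas phase raises the barrier, counted from the separated molecules, by 13.4 kcal/mol, and the result is a 35.0 kcal/mol barrier in free energy (harmonic, 1 atm) above the separated molecules at ωB97M-V/def2-TZVP//B3LYP-D3(BJ)/def2-SVP in the gas phase. Soft vibrations can be handled differently. In the treatment after Grimme the entropy of each vibration lies between that of a harmonic oscillator and that of a free rotor, closer to the rotor the softer the vibration, while zero-point energy and enthalpy stay harmonic. With it the computed value is a 36.3 kcal/mol barrier in free energy (low modes after Grimme, 1 atm) above the separated molecules at ωB97M-V/def2-TZVP//B3LYP-D3(BJ)/def2-SVP in the gas phase. The standard state remains, and changing it leads to a 34.4 kcal/mol barrier in free energy (low modes after Grimme, 1 M) above the separated molecules at ωB97M-V/def2-TZVP//B3LYP-D3(BJ)/def2-SVP in the gas phase.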